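On the four-membered ring of `CO[C@H:6]1[CH:7]=[C:5](C[Si](C)(C)C)[C:8]1=O`, C6 carries a methoxy group and a hydrogen, and its neighbour C8 is the ketone carbon, with an oxygen double-bonded to it. C5, on the other side of C8, carries a trimethylsilylmethyl group, so the silicon stands one carbon away from the ring. C7 carries only a hydrogen; it sits between C5 and C6 and is double-bonded to C5. The step as drawn is `CO[C@H:6]1[CH:7]=[C:5](C[Si](C)(C)C)[C:8]1=O>>CO/[CH:6]=[CH:7]/[C:5](C[Si](C)(C)C)=[C:8]=O`. As drawn, from left to right, this step is an electrocyclic ring opening of a cyclobutenone to a vinylketene. Reading the two sides against each other, C8-C6 breaks, and that opens the ring. C5-C7 drops to a single bond. C7-C6 rises to a double bond, and C8-C5 rises to a double bond, which leaves C8 in the open chain with two double bonds, one to C5 and one to oxygen. The methoxy group stays on C6, and the trimethylsilylmethyl group stays on C5.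

The saddle point and the minima on both sides were optimised at B3LYP-D3(BJ)/def2-SVP in the gas phase, and each other level here is a single point on those same geometries. When I plan around a barrier from a paper, I want to know which level stands behind it. How high is this step? What does each of the other levels do to that figure? And where does the reaction energy come out at each level? For the bookkeeping, unless something else is named, an energy here is an electronic energy at B3LYP-D3(BJ)/def2-SVP in the gas phase, and a barrier is counted from the reactant at its lowest located minimum.

Take the shifts before the barriers themselves. The first single point keeps the functional of the geometry and swaps the basis set. In electronic energy in the gas phase, the change from B3LYP-D3(BJ)/def2-SVP to B3LYP-D3(BJ)/def2-TZVP//B3LYP-D3(BJ)/def2-SVP lowers the barrier, counted from the reactant at its lowest located minimum, by 2.6 kcal/mol. The second single point keeps that new basis set and brings in another functional. In electronic energy in the gas phase, the change from B3LYP-D3(BJ)/def2-SVP to PBE0-D3(BJ)/def2-TZVP//B3LYP-D3(BJ)/def2-SVP moves the barrier, counted from the reactant at its lowest located minimum, by 0.2 kcal/mol, which counts as about the same. The third keeps the basis set again and brings in a further functional. In electronic energy in the gas phase, the change from B3LYP-D3(BJ)/def2-SVP to ωB97M-V/def2-TZVP//B3LYP-D3(BJ)/def2-SVP raises the barrier, counted from the reactant at its lowest located minimum, by 2.9 kcal/mol.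

Now the barriers, in the same order, starting from the level of the geometry. Opening the ring of `CO[C@H]1C=C(C[Si](C)(C)C)C1=O` costs a 24.4 kcal/mol barrier in electronic energy above the reactant at its lowest located minimum at B3LYP-D3(BJ)/def2-SVP in the gas phase. The first single point gives a 21.8 kcal/mol barrier in electronic energy above the reactant at its lowest located minimum at B3LYP-D3(BJ)/def2-TZVP//B3LYP-D3(BJ)/def2-SVP in the gas phase. The second gives a 24.6 kcal/mol barrier in electronic energy above the reactant at its lowest located minimum at PBE0-D3(BJ)/def2-TZVP//B3LYP-D3(BJ)/def2-SVP in the gas phase. The third gives a 27.3 kcal/mol barrier in electronic energy above the reactant at its lowest located minimum at ωB97M-V/def2-TZVP//B3LYP-D3(BJ)/def2-SVP in the gas phase.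

That leaves the far side of the step, the open chain `CO/C=C/C(=C=O)C[Si](C)(C)C` set against the ring. The level of the geometry gives a -1.0 kcal/mol reaction energy in electronic energy between the separate, relaxed molecules of the two sides at B3LYP-D3(BJ)/def2-SVP in the gas phase. The first single point gives a -3.4 kcal/mol reaction energy in electronic energy between the separate, relaxed molecules of the two sides at B3LYP-D3(BJ)/def2-TZVP//B3LYP-D3(BJ)/def2-SVP in the gas phase. The second gives a 1.6 kcal/mol reaction energy in electronic energy between the separate, relaxed molecules of the two sides at PBE0-D3(BJ)/def2-TZVP//B3LYP-D3(BJ)/def2-SVP in the gas phase. The third gives a 2.0 kcal/mol reaction energy in electronic energy between the separate, relaxed molecules of the two sides at ωB97M-V/def2-TZVP//B3LYP-D3(BJ)/def2-SVP in the gas phase.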